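What has to happen to the bonds in `CC(C)/[CH:4]=[S+:8]/[O-:5].C[C:7](c1ccco1)=[CH2:9]>>CC(C)[C@H:4]1[S:8][O:5][CH2:9][C@:7]1(C)c1ccco1`?

Two bonds have to be made: C4-C7 forms and O5-C9 forms. Of the bonds drawn double, C4-S8 drops to a single bond, and C7-C9 drops to a single bond. As drawn, from left to right, this step is a 1,3-dipolar cycloaddition of a sulfine (a thiocarbonyl oxide) to an alkene. This sulfine has two forms, and this step starts from the one with the larger group on carbon across from the oxygen; its barrier and reaction energy count from that form alone.

The sulfine `CC(C)/[CH:4]=[S+:8]/[O-:5]` has C4 bonded to one hydrogen and an isopropyl group, and doubly bonded to S8. S8 carries a formal positive charge and bears O5, which carries a formal negative charge. The alkene `[CH2:9]=[C:7](C)c1ccco1` has C7 carrying a methyl group and a furan ring, attached through the ring carbon next to the furan oxygen, and C9 is its methylene end. At the saddle point the reacting atoms form a ring of five atoms, in the endo arrangement with methyl as the reference group on the alkene. The product `CC(C)[C@H:4]1[S:8][O:5][CH2:9][C@:7]1(C)c1ccco1` has a new saturated five-membered ring of C4, S8, O5, C9 and C7, with S8 and O5 neutral. C7 now bears four carbons, and C4 and C7 are stereocentres.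

In this class two molecules meet at the saddle point; level, geometries and harmonic frequencies: B3LYP-D3(BJ)/def2-SVP, gas phase; both barriers count from the separated molecules. A barrier with zero-point energy is the electronic barrier plus the change in the energy that vibrations retain at absolute zero. +1.3 kcal/mol: that is the correction of this step, whose barrier is 9.5 kcal/mol in electronic energy and 10.8 kcal/mol with zero-point energy. In the 491 steps counted for this class the median correction is +1.5 kcal/mol, four in five from +1.3 kcal/mol to +1.8 kcal/mol; this step's correction lies at the lower end of that range. With only the electronic barrier of a further step in hand: add 1.5 kcal/mol, keep 0.3 kcal/mol as margin; at least four of five counted steps lay inside. Tried on this step: 9.5 kcal/mol and 1.5 kcal/mol add up to 11.0 kcal/mol; the calculation gives 10.8 kcal/mol: 0.2 kcal/mol off, inside the margin. The def2-SVP basis is too small for the bonds of oxidised sulfur. With the geometries unchanged, a better level, ωB97M-V/def2-TZVP, gives this step an electronic barrier of 21.5 kcal/mol.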